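In `[CH2:6]=[CH:9][CH2:4][O:1][C:7](=[CH2:8])CC#N` the oxygen O1 links an allyl group, C4 to C9 to C6, to the vinyl carbon C7. C7 carries two further groups: the terminal methylene C8, joined by a double bond, and a cyanomethyl arm. The allyl carbons bear only hydrogens. On the way to `[CH2:4]=[CH:9][CH2:6][CH2:8][C:7](=[O:1])CC#N`, C8-C6 forms and O1-C4 breaks. C7-O1 rises to a double bond and C4-C9 rises to a double bond, whereas C8-C7 drops to a single bond and C9-C6 drops to a single bond. The reacting atoms form a ring of six atoms at the transition state, and its shape is a boat.

The forecaster reasoned that the chair path of the unsubstituted parent sets the scale for the barrier. It expected the boat to cost extra because of eclipsing along the forming and breaking bonds. The cyanomethyl arm was expected to take a bit off again, since the forecaster thought that a polarised transition state would profit from a withdrawing neighbour. For the reaction energy, the forecaster argued that trading an enol ether for a ketone should release energy strongly, and it thought that the cyano group would change this hardly at all.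

How high, then, is the climb? A convention comes in front of the numbers: unless something else is named, an energy here is an electronic energy at ωB97M-V/def2-TZVP on geometries from B3LYP-D3(BJ)/def2-SVP in the gas phase, and a barrier is counted from the reactant at its lowest located minimum. The saddle point lies at a barrier of 33.9 kcal/mol in electronic energy above the reactant at its lowest located minimum at ωB97M-V/def2-TZVP//B3LYP-D3(BJ)/def2-SVP in the gas phase. On this quantity, the blind forecast of 33.0 kcal/mol for the barrier in electronic energy above the reactant at its lowest located minimum at ωB97M-V/def2-TZVP//B3LYP-D3(BJ)/def2-SVP in the gas phase came out 0.9 kcal/mol too low, which counts as a hit. A second starting point is the minimum at the reactant end of the path, from which the calculation finds a barrier of 33.4 kcal/mol in electronic energy above the minimum at the reactant end of the path at ωB97M-V/def2-TZVP//B3LYP-D3(BJ)/def2-SVP in the gas phase.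

The kinds of energy come next. With vibrations included, going from electronic energy to electronic energy with zero-point energy at B3LYP-D3(BJ)/def2-SVP in the gas phase lowers the barrier, counted from the reactant at its lowest located minimum, by 1.2 kcal/mol. The enthalpy of activation is the difference in enthalpy between the transition state and the reactant, that is, electronic energy plus zero-point and thermal terms. For this kind, going from electronic energy to enthalpy at B3LYP-D3(BJ)/def2-SVP in the gas phase lowers the barrier, counted from the reactant at its lowest located minimum, by 1.7 kcal/mol. The harmonic treatment yields a barrier of 33.8 kcal/mol in free energy (harmonic, 1 atm) above the reactant at its lowest located minimum at ωB97M-V/def2-TZVP//B3LYP-D3(BJ)/def2-SVP in the gas phase. Damping the low modes leaves a barrier of 33.5 kcal/mol in free energy (low modes after Grimme, 1 atm) above the reactant at its lowest located minimum at ωB97M-V/def2-TZVP//B3LYP-D3(BJ)/def2-SVP in the gas phase, and the other standard state leaves a barrier of 33.5 kcal/mol in free energy (low modes after Grimme, 1 M) above the reactant at its lowest located minimum at ωB97M-V/def2-TZVP//B3LYP-D3(BJ)/def2-SVP in the gas phase. As for the balance between the two sides, the blind forecast of -20.0 kcal/mol for the reaction energy in electronic energy between the separate, relaxed molecules of the two sides at ωB97M-V/def2-TZVP//B3LYP-D3(BJ)/def2-SVP in the gas phase came out 0.7 kcal/mol too low, which counts as a hit.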